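I begin with the drawing: `c1cc(N([c:6]2[cH:4][c:9](ccc2)F)C(=O)Nc2c(Cl)cccc2)nc(N[C@@H](C)c2ccccc2)n1.[CH3:5]>>N(C(N(c1ccnc(N[C@@H](C)c2ccccc2)n1)[C:6]1=CC=C[C:9](F)[C@@H:4]1[CH3:5])=O)c1c(Cl)cccc1`. The forecaster pictured the methyl radical attacking C4 and breaking up the aromatic ring. The drawing shows an attack of a small carbon radical at a ring carbon of a six-membered aromatic ring.

I read the structures myself now. One bond forms, C4-C5. C5 is the methyl carbon. C4 is a ring carbon with one hydrogen. It lies between C6, which bears the urea nitrogen, and C9, which bears fluorine. That nitrogen carries three groups: the carbonyl, the pyrimidine ring and the fluorinated ring. In the product C4 holds both its hydrogen and C5, and the unpaired electron is drawn on C9.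

Back to the reasoning. The forecaster judged the methyl radical nearly neutral, so polar effects should be small. It reasoned that addition would cost energy because aromatic stabilisation should be partly lost while the new bond was only starting to form. The forecaster expected the nitrogen and fluorine lone pairs to give the unpaired spin some stabilisation, and that should bring the barrier down slightly. It reasoned that the triply substituted nitrogen beside C4 would hinder the attack somewhat. The forecaster expected the large substrate to attract the incoming radical, and that too should lower the barrier. The forecaster concluded that these effects would roughly cancel, so the barrier should stay close to that of a simple arene. The forecaster expected a moderate release of energy, so the transition state should be early with a long forming bond.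

Now to the calculation. The setting comes before any energy: gas-phase electronic energy is meant, counted from the separate molecules. OrbMol v2 (a neural network potential) provided both energies and geometries.

How large is the barrier? I get a barrier that comes to 7.9 kcal/mol. The blind forecast of 8.0 kcal/mol for the barrier ended up 0.1 kcal/mol too high. A single starting conformer lies behind the barrier.

Next I compare the two sides, and the calculation reports a reaction energy of -20.2 kcal/mol between the separated, relaxed molecules of both sides.

I commit to the ring bonds at C4, C9-C4 and C6-C4. I read a C9-C4 distance of 1.38 Å in the path's first minimum and a C6-C4 distance of 1.39 Å at the path's start. The same two bonds then show C9-C4 of length 1.41 Å in the transition structure and a C6-C4 distance of 1.41 Å at the saddle point. Next come a C9-C4 distance of 1.49 Å in the path's last minimum, a C6-C4 distance of 1.50 Å at the end of the path and a C4-C5 distance of 1.54 Å at the end of the path.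

That leaves the new bond itself. I find C4-C5 of length 2.19 Å in the transition structure. The forecast of 2.28 Å for C4-C5 came out 0.09 Å too long. The potential aims to copy ωB97M-V in def2-TZVPD. To match DFT on similar steps, the energy of the separated reactants was raised by four tenths of a kcal/mol.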